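In `[H]/N=[C:1](\C)[OH:3].C=[C:7]=[O:2]>>[H]/N=[C:1](\C)[O:2][C:7](=C)[OH:3]`, the bonds to be made are C7-O3 and C1-O2, and the bond to be broken is C1-O3. In this step two carbon-oxygen bonds form, a carbon-oxygen bond breaks and a carbon-oxygen double bond becomes a single bond; the steps of its class, steps that start from two molecules, taken from a public data set and computed anew, all share this pattern of bonds between the same elements. In the steps of one class the same bonds change and the same ones share an atom; the members have at most 10 non-hydrogen atoms.

What are the two molecules? The first, `[H]/N=[C:1](\C)[OH:3]`, is an imidic acid: C1 carries a methyl group, a double bond to a nitrogen that bears one hydrogen, and the hydroxyl oxygen O3. The second, `C=[C:7]=[O:2]`, is ketene: C7 is bonded to a methylene carbon and to O2, with a double bond to each.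

What happens to the two oxygens? C1-O3 breaks, and O3 with its hydrogen joins C7 through the new bond C7-O3. C7-O2 drops to a single bond, and O2 joins C1 through the new bond C1-O2. O2 thus takes the place of O3 on C1 while staying bonded to C7. At the saddle point the reacting atoms form a ring of four atoms.

What is new in the product? In `[H]/N=[C:1](\C)[O:2][C:7](=C)[OH:3]`, O2 bridges C1 and C7, and C7 now bears the hydroxyl oxygen O3 beside its double bond to the methylene carbon.

Electronic energies in the gas phase, barriers from the separated molecules; both levels on geometries from B3LYP-D3(BJ)/def2-SVP.

Between B3LYP-D3(BJ)/def2-SVP and ωB97M-V/def2-TZVP this step's barrier moves by +2.8 kcal/mol: from 47.8 kcal/mol to 50.6 kcal/mol. Of its class 102 steps are computed alike: for them that move has a median of +2.9 kcal/mol, and eight of ten lie between +1.4 kcal/mol and +4.6 kcal/mol: this step lies inside that span. The barrier at ωB97M-V/def2-TZVP of a next step computed alike is estimated by its barrier at B3LYP-D3(BJ)/def2-SVP with the class's median added, give or take 1.7 kcal/mol: eight of ten or more of the counted steps lay inside. If nothing is added, this step's barrier at B3LYP-D3(BJ)/def2-SVP is 2.8 kcal/mol off the one at ωB97M-V/def2-TZVP; the class's median added gives a sum of 50.7 kcal/mol, 0.1 kcal/mol away: within the allowance. This step is one of the 102 steps counted.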